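`Cl[c:4]1o[cH:1][cH:3][cH:8]1.NC(=O)[CH:2]=[CH2:7]`

Which bonds have to be made here, and which have to give way? Two bonds form: C4-C7 is a new bond, and C1-C2 is a new bond. Inside the five-membered ring of `Cl[c:4]1o[cH:1][cH:3][cH:8]1`, C4-C8 drops to a single bond and C3-C1 drops to a single bond, while C8-C3 rises to a double bond. In `NC(=O)[CH:2]=[CH2:7]`, C7-C2 drops to a single bond. The chlorine stands on C4 and the amide group on C2, and the outcome as drawn is the bicycle `NC(=O)[C@@H:2]1[C@@H:1]2O[C@@:4](Cl)([CH:8]=[CH:3]2)[CH2:7]1`, with the ring oxygen bridging C1 and C4.

What does the saddle point look like? The reacting atoms form a ring of six atoms there, the approach is exo, and the amide carbonyl group is s-cis to the reacting C7-C2 double bond. The saddle point and the minima on both sides were optimised at B3LYP-D3(BJ)/def2-SVP in the gas phase. All the remaining levels are single points on those geometries.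

What has to be fixed before any energy can be read? The convention: energies are given in electronic energy at B3LYP-D3(BJ)/def2-SVP in the gas phase, unless something else is named, and a barrier is counted from the separated molecules. How high is the climb at the level of the geometries themselves? The calculation finds a 16.0 kcal/mol barrier in electronic energy above the separated molecules at B3LYP-D3(BJ)/def2-SVP in the gas phase.

A sceptic then asks what the number is elsewhere. What does each of the remaining levels make of this one saddle point? Taking the names in order, on those geometries there is a 23.6 kcal/mol barrier in electronic energy above the separated molecules at B3LYP/6-31G(d)//B3LYP-D3(BJ)/def2-SVP in the gas phase. Next stands a 15.1 kcal/mol barrier in electronic energy above the separated molecules at B3LYP-D3(BJ)/6-31G(d)//B3LYP-D3(BJ)/def2-SVP in the gas phase. After that comes a 16.8 kcal/mol barrier in electronic energy above the separated molecules at M06-2X/6-311+G(d,p)//B3LYP-D3(BJ)/def2-SVP in the gas phase. The fifth value is a 19.8 kcal/mol barrier in electronic energy above the separated molecules at ωB97X-D/6-311+G(d,p)//B3LYP-D3(BJ)/def2-SVP in the gas phase, and the sixth is an 18.5 kcal/mol barrier in electronic energy above the separated molecules at ωB97X-D/def2-SVP//B3LYP-D3(BJ)/def2-SVP in the gas phase.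

And where does the product lie against the starting molecules? The optimisation level yields a reaction energy in electronic energy between the separate, relaxed molecules of the two sides at B3LYP-D3(BJ)/def2-SVP in the gas phase that comes to -16.0 kcal/mol. In the same order of names, on the same geometries, comes a reaction energy in electronic energy between the separate, relaxed molecules of the two sides at B3LYP/6-31G(d)//B3LYP-D3(BJ)/def2-SVP in the gas phase that comes to -9.9 kcal/mol. Then there is a reaction energy in electronic energy between the separate, relaxed molecules of the two sides at B3LYP-D3(BJ)/6-31G(d)//B3LYP-D3(BJ)/def2-SVP in the gas phase that comes to -18.6 kcal/mol. Beside it stands a reaction energy in electronic energy between the separate, relaxed molecules of the two sides at M06-2X/6-311+G(d,p)//B3LYP-D3(BJ)/def2-SVP in the gas phase that comes to -19.8 kcal/mol. The two left over are a reaction energy in electronic energy between the separate, relaxed molecules of the two sides at ωB97X-D/6-311+G(d,p)//B3LYP-D3(BJ)/def2-SVP in the gas phase that comes to -20.0 kcal/mol and a reaction energy in electronic energy between the separate, relaxed molecules of the two sides at ωB97X-D/def2-SVP//B3LYP-D3(BJ)/def2-SVP in the gas phase that comes to -21.4 kcal/mol.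

By how much, and which way, does each barrier differ from that of the geometries' own level? Going from B3LYP-D3(BJ)/def2-SVP to B3LYP/6-31G(d)//B3LYP-D3(BJ)/def2-SVP, in electronic energy in the gas phase, raises the barrier, counted from the separated molecules, by 7.6 kcal/mol. Going from B3LYP-D3(BJ)/def2-SVP to B3LYP-D3(BJ)/6-31G(d)//B3LYP-D3(BJ)/def2-SVP, in electronic energy in the gas phase, moves the barrier, counted from the separated molecules, by 0.9 kcal/mol, which counts as about the same. Going from B3LYP-D3(BJ)/def2-SVP to M06-2X/6-311+G(d,p)//B3LYP-D3(BJ)/def2-SVP, in electronic energy in the gas phase, moves the barrier, counted from the separated molecules, by 0.8 kcal/mol, which counts as about the same. Going from B3LYP-D3(BJ)/def2-SVP to ωB97X-D/6-311+G(d,p)//B3LYP-D3(BJ)/def2-SVP, in electronic energy in the gas phase, raises the barrier, counted from the separated molecules, by 3.7 kcal/mol. Going from B3LYP-D3(BJ)/def2-SVP to ωB97X-D/def2-SVP//B3LYP-D3(BJ)/def2-SVP, in electronic energy in the gas phase, raises the barrier, counted from the separated molecules, by 2.5 kcal/mol.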